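`O=[S@@:6]1[CH2:9][C:1](c2cccc(C(F)(F)F)c2)=[CH:5][CH2:7][O:8]1>>O=[S:6]=[O:8].FC(F)(F)c1cccc([C:1](=[CH2:9])[CH:5]=[CH2:7])c1`

`O=[S@@:6]1[CH2:9][CH:1]=[CH:5][CH2:7][O:8]1>>O=[S:6]=[O:8].[CH2:9]=[CH:1][CH:5]=[CH2:7]`

The pair shown is made of two reactions of a single class: from left to right as drawn, a retro-hetero-Diels-Alder loss of sulfur dioxide from a sultine to a diene each time.

The 3-(trifluoromethyl)phenyl member and the hydrogen member share one core on the left-hand side: a single molecule built on a six-membered ring that runs S6, C9, C1, C5, C7, O8 and back to S6. S6 carries a second oxygen outside the ring, C1 and C5 share the ring's double bond, and C9 and C7 are the two carbons that each hold two hydrogens. On the right-hand side each member has two molecules: sulfur dioxide, made of S6, O8 and the outside oxygen, and an open diene with the carbon chain C9, C1, C5, C7.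

Two ring bonds are gone on the right: C9-S6 breaks and C7-O8 breaks. C9-C1 rises to a double bond, C5-C7 rises to a double bond, and O8-S6 rises to a double bond. C1-C5 drops to a single bond.

The one group that is changed stands on C1, an atom whose bonds change. The hydrogen member has a plain hydrogen there. The 3-(trifluoromethyl)phenyl member has a phenyl ring bonded to C1 through one ring carbon, with the trifluoromethyl group further off, meta to that carbon. On the left-hand side the group's carbon C1 is next to C9, the ring carbon bonded to S6. On the right-hand side the group is on C1 as an inner carbon of the diene, between C9 and C5.

The reaction energies compared come from the single level B3LYP-D3(BJ)/def2-SVP, for the gas phase; neither kind of energy has structures of its own: structures and harmonic frequencies are those of B3LYP-D3(BJ)/def2-SVP; lower means further towards the negative; at 1.0 kcal/mol or less apart, two reaction energies are too close to call; either member's reaction energy is a difference between the separate, relaxed molecules of the two sides: right-hand side less left-hand side; in the free energies the temperature is 298.15 K and each molecule is an ideal gas at 1 atm; where one molecule becomes two, vibration is traded for the free motion of a further molecule, and the entropy so gained puts the reaction energy in free energy below the electronic one.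

For the reaction energy in electronic energy the calculation returns 16.1 kcal/mol for the 3-(trifluoromethyl)phenyl member and 14.4 kcal/mol for the hydrogen member, so that the hydrogen member lies 1.7 kcal/mol lower.

In free energy, -0.2 kcal/mol is computed as the reaction energy of the 3-(trifluoromethyl)phenyl member, -1.6 kcal/mol as that of the hydrogen member, so that the hydrogen member lies 1.4 kcal/mol lower.

The difference, the hydrogen member's reaction energy less the 3-(trifluoromethyl)phenyl member's, is what a formal exchange would cost or give: the hydrogen member's reaction forwards together with the 3-(trifluoromethyl)phenyl member's backwards.

On going from electronic energy to free energy the reaction energy of the 3-(trifluoromethyl)phenyl member shifts by -16.3 kcal/mol, the one of the hydrogen member by -16.0 kcal/mol; the difference was -1.7 kcal/mol and becomes -1.4 kcal/mol: a change of 0.3 kcal/mol.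

Within the class (240 counted pairs from 221 reactions), a reaction energy shifts by 16.3 kcal/mol in the median, a difference by 0.4 kcal/mol (sizes only); eight in ten differences change by 0.7 kcal/mol at most; a lower member can be named in electronic energy in 132 pairs: in free energy the same member is lower in 121, the other in none, and the call is too close in 11; this pair was itself counted.

For a pair of the class that was not counted, carry the difference in electronic energy over unchanged; eight times out of ten the difference in free energy lies within 0.7 kcal/mol of that; the ranking is kept in 121 of 132 ranked pairs; one reaction energy alone shifts by 16.3 kcal/mol in the median, at least double the 0.4 kcal/mol of a difference; the 0.7 kcal/mol reflects how the differences scatter, not how accurate the harmonic treatment is.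

Carried over unchanged, this pair's difference would be off by 0.3 kcal/mol, within the 0.7 kcal/mol allowed; in electronic energy as in free energy, the lower reaction energy belongs to the hydrogen member.

How often such an estimate holds was counted on some computed cases of the class; for further cases it may hold less often.

Oxidised sulfur needs a larger basis than def2-SVP. With the geometries unchanged, a better level, ωB97M-V/def2-TZVP, gives electronic reaction energies of +9.7 kcal/mol for the 3-(trifluoromethyl)phenyl member and +8.8 kcal/mol for the hydrogen member.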